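The step in question is `COC(=O)[N:9]=[N+:7]=[N-:2].CC(C)O[CH:8]=[CH2:1]>>COC(=O)[N:9]1[N:7]=[N:2][CH2:1][C@H:8]1OC(C)C`. On the azide, a methoxycarbonyl group sits on N9, one end of the nitrogen chain N9, N7, N2, while N2 at the other end carries no substituent. On the alkene, an isopropoxy group sits on C8 through its oxygen, and C1 is the unsubstituted methylene end. As drawn, two bonds form: N9-C8 joins the two substituted ends, and N2-C1 joins the two unsubstituted ends. The product thus holds a five-membered ring of N9, N7, N2, C1 and C8. C8-C1 drops to a single bond, and so does N9-N7.

As drawn, from left to right, this step is a 1,3-dipolar cycloaddition of an azide to an alkene.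

The saddle point of this step and the minima on both sides were optimised at B3LYP-D3(BJ)/def2-SVP in the gas phase. At the saddle point, the reacting atoms form a ring of five atoms. M06-2X/6-311+G(d,p) and ωB97X-D/def2-TZVP enter as single points on those structures. Three questions are open. How high is the saddle point above the separated molecules at the level that located it? What does each single-point level do to that barrier? And what reaction energy does each level assign to the step?

What follows is electronic energy at B3LYP-D3(BJ)/def2-SVP in the gas phase, with each barrier counted from the separated molecules, wherever nothing else is named.

The shifts come first, beginning with the first of the two single-point levels. In electronic energy in the gas phase, the change from B3LYP-D3(BJ)/def2-SVP to M06-2X/6-311+G(d,p)//B3LYP-D3(BJ)/def2-SVP raises the barrier, counted from the separated molecules, by 7.3 kcal/mol. The second single-point level comes next. In electronic energy in the gas phase, the change from B3LYP-D3(BJ)/def2-SVP to ωB97X-D/def2-TZVP//B3LYP-D3(BJ)/def2-SVP raises the barrier, counted from the separated molecules, by 9.0 kcal/mol.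

Now the barriers themselves. Keeping the structures of the saddle point and of the minima on both sides as B3LYP-D3(BJ)/def2-SVP gave them, the barrier in electronic energy above the separated molecules in the gas phase is 8.2 kcal/mol at B3LYP-D3(BJ)/def2-SVP, 15.5 kcal/mol at M06-2X/6-311+G(d,p) and 17.2 kcal/mol at ωB97X-D/def2-TZVP.

The reaction energies remain, for the step from the azide and the alkene to the ring. The level of the optimisation assigns the step a -30.0 kcal/mol reaction energy between the separate, relaxed molecules of the two sides, in electronic energy at B3LYP-D3(BJ)/def2-SVP in the gas phase. The first single-point level assigns it a -32.4 kcal/mol reaction energy between the separate, relaxed molecules of the two sides, in electronic energy at M06-2X/6-311+G(d,p)//B3LYP-D3(BJ)/def2-SVP in the gas phase. The second single-point level assigns it a -29.1 kcal/mol reaction energy between the separate, relaxed molecules of the two sides, in electronic energy at ωB97X-D/def2-TZVP//B3LYP-D3(BJ)/def2-SVP in the gas phase.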